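The reactant `[H]/[N:6]=[C:9]1/CCC[CH2:7]O1` is a six-membered ring holding one oxygen. That oxygen sits between C9 and C7. C9 carries, outside the ring, a double bond to N6, and N6 bears one hydrogen of its own. C7 is a ring methylene next to the oxygen, and H7 is one of its hydrogens.

What has to happen to reach `C1C[C@@:9]2([NH2:6])O[C@H:7]2C1`? C9-C7 forms, so the two carbons on either side of the oxygen are joined and a three-membered ring with the oxygen closes, fused to a five-membered carbon ring. C7-H7 breaks and N6-H7 forms, so N6 ends as an amino group on the ring junction. N6-C9 drops to a single bond. The reacting atoms C7, H7, N6 and C9 make up a ring of four atoms at the transition state.

What would one expect from these structures alone? The forecaster reasoned that the hydrogen must travel across the ring while the two carbons bend toward each other. It thought that nothing beyond the neighbouring oxygen helps C7 to give up its hydrogen, so the barrier should be very high. The forecaster judged that the fused product would lie well above the reactant, so the transition state was expected to be late. On the sequence, the forecaster argued that C7-H7 should loosen before N6-H7 forms, since C7 would need to shed its hydrogen to reach C9. The path was therefore expected to run in two stages, hydrogen departure and then ring closure.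

Two conventions are needed for the walk along the path. On the energies, energies are given in electronic energy at B3LYP-D3(BJ)/def2-SVP in the gas phase, unless something else is named, and a barrier is counted from the minimum at the reactant end of the path. On the bonds, the bond orders are of Wiberg's kind, in the IAO basis.

Where do the atoms stand near the start of the bond changes? The things to look at are the gap between the two carbons and the distance from H7 to N6. The calculation gives that at 3% of the stretch of the path in which the bonds change the electronic energy at B3LYP-D3(BJ)/def2-SVP in the gas phase is 43.0 kcal/mol above the minimum at the reactant end of the path, with C9-C7 at 1.91 Å (bond order 0.08), N6-H7 at 2.16 Å (0.00), C7-H7 at 1.10 Å (0.86).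

How high is the top? The calculation gives a barrier of 104.8 kcal/mol in electronic energy above the minimum at the reactant end of the path at B3LYP-D3(BJ)/def2-SVP in the gas phase. With the second functional on the same geometries it gives a barrier of 102.6 kcal/mol in electronic energy above the minimum at the reactant end of the path at ωB97M-V/def2-TZVP//B3LYP-D3(BJ)/def2-SVP in the gas phase. On the height, the blind forecast of 78.0 kcal/mol for the barrier in electronic energy above the minimum at the reactant end of the path at B3LYP-D3(BJ)/def2-SVP in the gas phase came out 26.8 kcal/mol too low.

Where on the path does the top lie? According to the calculation, the transition state lies at 56% of the stretch of the path in which the bonds change. On its position, the blind forecast that the transition state would be late does not hold: judged by how far the bond changes have come, the transition state is central.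

How do the two bonds to H7 compare at that top? In the calculation, at the transition state, N6-H7 is less advanced than C7-H7. On the sequence along the whole path, the blind forecast that C7-H7 would change before N6-H7 along the path stays open: the calculation does not settle it.

Does the path divide into parts? On its shape, the forecast that the path would run in two stages does not hold: along the path the bonds change in one stage.

What remains is the product end, where the place of H7 and the length of the carbon-carbon bond in the three-membered ring are the things to look at. The calculation gives that at 96% of the stretch of the path in which the bonds change the electronic energy at B3LYP-D3(BJ)/def2-SVP in the gas phase is 57.6 kcal/mol above the minimum at the reactant end of the path, with C9-C7 at 1.70 Å (bond order 0.83), N6-H7 at 1.04 Å (0.86), C7-H7 at 2.26 Å (0.00).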